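`N#C[C:4]([O:2][CH2:5][CH:1]=[CH2:3])=[S:7]>>N#C[C:4](=[O:2])[S:7][CH2:3][CH:1]=[CH2:5]` and `CC(C)[C:4]([O:2][CH2:5][CH:1]=[CH2:3])=[S:7]>>CC(C)[C:4](=[O:2])[S:7][CH2:3][CH:1]=[CH2:5]`.

One class holds both reactions shown: taken from left to right as drawn, either one is a [3,3] rearrangement of an O-allylic thiono compound to the S-allylic thiolo compound, drawn as one step.

The cyano member and the isopropyl member share the same labelled atoms at which bonds change: C4, O2, S7, C5, C1 and C3. Each left-hand side is a thiono compound, in which C4 is double-bonded to S7 and single-bonded to O2, and O2 carries an allyl chain through C5, with the chain's double bond between C1 and C3. Each right-hand side is a thiolo compound, in which that chain is bound to S7 through C3. S7-C3 is the new bond; O2-C5 is lost. C4-O2 rises to a double bond, C5-C1 rises to a double bond, S7-C4 drops to a single bond, and C1-C3 drops to a single bond. The one group changed stands on C4 on both sides: a cyano group in the cyano member, an isopropyl group in the isopropyl member. It is attached directly to an atom whose bonds change.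

In the solvent model no structure is relaxed again: reactants and products stand as optimised in the gas phase; what is compared throughout is the electronic reaction energy at B3LYP-D3(BJ)/def2-SVP; lower means further towards the negative; at 1.0 kcal/mol or less apart, two reaction energies are too close to call; right-hand side less left-hand side, taken between the reactant and the product, each at its lowest located minimum: that is either member's reaction energy. Taken in the gas phase, the reaction energy is -9.9 kcal/mol in the cyano member's case and -12.3 kcal/mol in the isopropyl member's; the difference comes to 2.4 kcal/mol, and the lower value belongs to the isopropyl member. The reaction energies in a conductor-like polarizable continuum model of acetonitrile are -9.9 kcal/mol (the cyano member) and -12.3 kcal/mol (the isopropyl member); the two differ by 2.4 kcal/mol, with the isopropyl member the lower. The difference, the isopropyl member's reaction energy less the cyano member's, is itself a reaction energy: that of a formal exchange, the isopropyl member's reaction run forwards and the cyano member's run backwards. The step from the gas phase to the conductor-like model of acetonitrile changes the reaction energy of the cyano member by 0.0 kcal/mol and that of the isopropyl member by 0.0 kcal/mol: the difference stays at -2.4 kcal/mol, the same to the tenth. For 143 pairs from 121 reactions of the class, by size, reaction energies shift by 0.4 kcal/mol in the median and differences change by 0.3 kcal/mol; eight in ten differences change by no more than 0.6 kcal/mol; 64 pairs can be ranked in the gas phase, and in the conductor-like model of acetonitrile the ranking is unchanged in 52, reversed in none and lost, as too close, in 12; that count includes this pair. In the case of one more pair from this class, the difference in the gas phase is kept as the estimate in the conductor-like model of acetonitrile, with 0.6 kcal/mol either way covering eight cases out of ten; of the 64 ranked pairs the ranking survives in 52; the 0.3 kcal/mol of a difference compares with 0.4 kcal/mol for a reaction energy on its own: larger, though not double; the 0.6 kcal/mol reflects how the differences scatter, not how accurate the continuum model is. In this pair the difference is the same to the tenth at both settings, within the rule's 0.6 kcal/mol; the ranking is the same both times: the isopropyl member lies lower in the gas phase and in the conductor-like model of acetonitrile.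

How often such an estimate holds was counted on some computed cases of the class; for further cases it may hold less often.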